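The dimethoxymethyl member: `COC(OC)[C:8]1=[CH:3][C@H:2](OC)[C:1]1=O>>COC(OC)[C:8](/[CH:3]=[CH:2]\OC)=[C:1]=O`

The formyl member: `CO[C@H:2]1[CH:3]=[C:8](C=O)[C:1]1=O>>CO/[CH:2]=[CH:3]\[C:8](C=O)=[C:1]=O`

The two reactions drawn here belong to one class: read from left to right, each is an electrocyclic ring opening of a cyclobutenone to a vinylketene.

The one change between the two structures is the group on C8: the dimethoxymethyl member carries a carbon with one hydrogen and two methoxy groups there, and the formyl member carries a carbon with one hydrogen and a doubly bonded oxygen. Everything else is the same in both. Each starting molecule has a four-membered ring of C1, C2, C3 and C8. C1 is the ketone carbon, C2 is a saturated carbon with a hydrogen and a methoxy group, C3 carries one hydrogen, and C3 and C8 are joined by the ring double bond.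

The bond changes are the same in both members. C1-C2 breaks, which opens the ring, and no new bond joins two atoms that were apart. C1-C8 rises to a double bond, C3-C2 rises to a double bond, and C8-C3 drops to a single bond. The changed group sits directly on a reacting atom: C8 is the atom shared by C1-C8 and C8-C3. Each product is an open chain. C1 ends as the ketene carbon, doubly bonded to C8 and to its oxygen. The methoxy group stays on C2, now at the end of the chain.

Two barriers that lie 1.0 kcal/mol or less apart count as too close to call; both media are asked on one set of geometries, optimised in the gas phase; electronic energy and the level B3LYP-D3(BJ)/def2-SVP hold for every barrier here; the zero of both barriers is the reactant at its lowest located minimum.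

The barriers in the gas phase are 32.0 kcal/mol for the dimethoxymethyl member and 28.5 kcal/mol for the formyl member, a gap of 3.5 kcal/mol with the formyl member as the lower.

In a conductor-like polarizable continuum model of acetonitrile the calculation gives 32.6 kcal/mol for the dimethoxymethyl member and 28.4 kcal/mol for the formyl member: the formyl member has the lower one, by 4.2 kcal/mol.

The dimethoxymethyl member's barrier moves by +0.6 kcal/mol from the gas phase to the conductor-like model of acetonitrile, the formyl member's by -0.1 kcal/mol; the gap between the two, counted as the formyl member's barrier less the dimethoxymethyl member's, changes from -3.5 kcal/mol to -4.2 kcal/mol, by 0.7 kcal/mol.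

Over 350 counted pairs, made of 307 reactions of this class, a single barrier moves by a median of 1.4 kcal/mol, the gap of a pair by a median of 0.4 kcal/mol, signs left aside; eight of ten gaps keep within 0.7 kcal/mol; the order that is called in the gas phase, in 237 pairs, stands in the conductor-like model of acetonitrile in 213, is turned round in none and is too close to call in 24; this pair is one of those counted.

For a further pair of this class, the gap in the conductor-like model of acetonitrile is usually found within 0.7 kcal/mol of the gap in the gas phase; a single barrier is another matter: its median move, 1.4 kcal/mol, is at least twice the gap's, 0.4 kcal/mol; none of these numbers says how accurate the continuum model is.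

Here the gap moves by 0.7 kcal/mol and so lies within the 0.7 kcal/mol that eight of ten keep; the formyl member has the lower barrier in the gas phase and in the conductor-like model of acetonitrile alike: the order holds.

How often such an estimate holds was counted on some computed cases of the class; for further cases it may hold less often.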